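Which bonds have to be made and broken in `C[C:3]1=[C:8](c2ncco2)[CH2:4][S:7](=O)(=O)[CH2:6]1>>C[C:3]([C:8](c1ncco1)=[CH2:4])=[CH2:6].O=[S:7]=O`? C4-S7 and C6-S7 break, and both belong to the same sulfur atom, S7. No bond forms between atoms that were unconnected in the reactant. The other changes are changes of order among the carbons: C4-C8 rises to a double bond, C3-C6 rises to a double bond, and C8-C3 drops to a single bond.

What does the starting ring look like? In `C[C:3]1=[C:8](c2ncco2)[CH2:4][S:7](=O)(=O)[CH2:6]1` five atoms make up the ring: S7, C4, C8, C3 and C6. S7 is a sulfone sulfur and carries two oxygen atoms, each doubly bonded to it. C4 and C6 are methylene carbons, one on each side of S7. The ring double bond joins C3 and C8, the two ring carbons that have no bond to sulfur.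

What do the substituents bring to the step? C3 bears a methyl group. C8 bears an oxazole ring, attached through the ring carbon that lies between its nitrogen and its oxygen. Neither group holds a bond among those that change, and both pass through the step intact.

What comes out at the far end? S7 departs with both its oxygens as `O=S=O`, sulfur dioxide. The carbons it held now form an open chain, C6, C3, C8, C4 in a row, with a double bond at each end and a single bond in the middle: the diene `[CH2:6]=[C:3](C)[C:8](=[CH2:4])c1ncco1`. C4 and C6 end up as terminal methylene carbons. One molecule has become two, and the ring is gone.

How high is the barrier for this step?

No structure was relaxed in a solvent: each number there rests on single points at the gas-phase geometries and is set against the gas phase; energies are electronic, at B3LYP-D3(BJ)/def2-SVP, the barrier counted from the minimum at the reactant end of the path; 0.5 kcal/mol or less counts as about the same.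

The calculation finds a barrier of 22.1 kcal/mol in the gas phase.

In the conductor-like model acetonitrile raises the barrier by 1.5 kcal/mol and toluene raises it by 0.9 kcal/mol.

In SMD acetonitrile raises the barrier by 1.7 kcal/mol and toluene raises it by 1.0 kcal/mol.

For each solvent the two continuum models, the conductor-like one and SMD, give barriers within 0.5 kcal/mol of each other.

By charge is meant the IAO charge.

The labelled atoms as drawn are C3, C4, C6, C8 and S7, and the bonds that change at them are C4-S7, C6-S7, C4-C8, C3-C6 and C8-C3.

The labelled atoms bear 0.71 e less charge, whatever its sign, at the transition state than at the reactant end of the path.

In every 100 of the 7,221 steps computed alike whose labelled atoms bear over 0.10 e less charge, signs aside, at the transition state, acetonitrile in the conductor-like model lowers the barrier in 31, raises it in 32 and leaves it about the same in 37: this step belongs to the 32 with the higher barrier; in SMD acetonitrile raises this step's barrier. B3LYP-D3(BJ)/def2-SVP puts this step's gas-phase barrier too low: on the same geometries ωB97M-V/def2-TZVP gives 36.9 kcal/mol.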